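Groups at the reacting atoms, read off the drawing: `C=CC[N+:9](=[CH2:6])[O-:4].C[C:3]([N+](=O)[O-])=[CH2:8]>>C=CC[N:9]1[CH2:6][C@@:3](C)([N+](=O)[O-])[CH2:8][O:4]1`. As drawn, from left to right, this step is a 1,3-dipolar cycloaddition of a nitrone to an alkene.

The nitrone `C=CC[N+:9](=[CH2:6])[O-:4]` carries an allyl group on N9, which bears a formal positive charge. O4, on the same nitrogen, bears a formal negative charge, and C6 is a methylene end, double-bonded to N9. In the alkene `[CH2:8]=[C:3](C)[N+](=O)[O-]`, C3 bears a methyl group and a nitro group, C8 is a methylene end, and the two share the double bond. Two bonds form: C6-C3 joins the methylene end of the nitrone to the substituted alkene carbon, and O4-C8 joins the nitrone oxygen to the methylene end of the alkene. C6-N9 drops to a single bond, and C3-C8 drops to a single bond. In the product `C=CC[N:9]1[CH2:6][C@@:3](C)([N+](=O)[O-])[CH2:8][O:4]1`, N9, C6, C3, C8 and O4 make up a ring of five atoms. N9 and O4 carry no formal charge there. C3 is drawn as a stereocentre, with the methyl group, the nitro group, C6 and C8 as its four substituents.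

Nothing was optimised in a solvent model: the gas-phase geometries are kept, and the energy in such a model is computed on them as they are; every barrier here is an electronic energy at B3LYP-D3(BJ)/def2-SVP; as its zero a barrier has the separated molecules. This step has a barrier of 2.5 kcal/mol in the gas phase and one of 4.0 kcal/mol in a conductor-like polarizable continuum model of acetonitrile: the change of medium shifts the barrier by +1.5 kcal/mol. In the class as counted, 489 steps, the shifts centre on a median of +3.0 kcal/mol, with eight of ten inside +1.6 kcal/mol to +4.4 kcal/mol; this step, itself counted, lies below that span. For a further step that belongs to this class, the barrier in the conductor-like model of acetonitrile is estimated as the one in the gas phase plus 3.0 kcal/mol, plus or minus 1.4 kcal/mol, the farthest that the span runs from its median; the margin speaks of the shift alone and leaves open whether the continuum model is right. For the step at hand, 2.5 kcal/mol plus 3.0 kcal/mol gives 5.5 kcal/mol; computed in the conductor-like model of acetonitrile, the barrier is 4.0 kcal/mol, and that leaves 1.5 kcal/mol, outside the margin; with nothing added the gap would be the same, 1.5 kcal/mol. The transition state computed for this step is the exo one; the endo one lies lower in energy.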